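On the pyrone side, `O=c1o[cH:9][cH:2][cH:5][c:8]1F`, the reacting carbons are C8 and C9, the two ends of a run of four ring carbons. C8 carries the fluorine atom and is bonded to the carbonyl carbon of the ring; C9 carries a hydrogen atom and is bonded to the ring oxygen. Between them lie C5 and C2, each with one hydrogen atom. The alkyne, `CO[C:1]#[C:4]C`, has its reacting carbons in a triple bond: C1 carries the methoxy group and C4 the methyl group. The step is drawn as `O=c1o[cH:9][cH:2][cH:5][c:8]1F.CO[C:1]#[C:4]C>>CO[C:1]1=[C:4](C)[C@:8]2(F)C(=O)O[C@H:9]1[CH:2]=[CH:5]2`. As drawn, from left to right, this step is a Diels-Alder reaction of a 2-pyrone with an alkyne.

Two bonds form: C8-C4 joins the fluorine-bearing carbon to the methyl-bearing carbon, and C9-C1 joins the carbon next to the ring oxygen to the methoxy-bearing carbon. In `CO[C:1]1=[C:4](C)[C@@:8]2(F)[CH:5]=[CH:2][C@@H:9]1OC2=O`, C8, C4, C1, C9, C2 and C5 make up a ring, with a carbonyl carbon and an oxygen atom forming a bridge from C8 to C9. The same drawing has double bonds at C4-C1 and C5-C2 and single bonds at C8-C5 and C2-C9. What the drawing leaves open is the energy of this change and the place of its transition state on the way.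

Throughout this discussion, energies are given in electronic energy at B3LYP-D3(BJ)/def2-SVP in the gas phase, unless something else is named, and a barrier is counted from the complex of the two partners. Here, by bond order is meant the Wiberg bond order in the IAO basis. The atoms to look at on the climb are C8 and C4 on one side, C9 and C1 on the other. Once 24% of the stretch of the path in which the bonds change lies behind, the electronic energy at B3LYP-D3(BJ)/def2-SVP in the gas phase has come to 22.8 kcal/mol above the complex of the two partners; C8-C4 measures 2.57 Å (bond order 0.13), C9-C1 measures 2.19 Å (0.24).

Where does the transition state lie? 33% of the stretch of the path in which the bonds change lies before the transition state. How high does it stand? The transition state carries a 24.1 kcal/mol barrier at B3LYP-D3(BJ)/def2-SVP in the gas phase, in electronic energy, above the complex of the two partners. Beside that value stands a 26.0 kcal/mol barrier at ωB97M-V/def2-TZVP//B3LYP-D3(BJ)/def2-SVP in the gas phase, in electronic energy, above the complex of the two partners. How far have the two forming bonds come at the transition state? At the transition state the two forming bonds stand, on average, at 31% of their change in bond order; under 40% counts as early and over 60% as late, so it is early; the per cent of the stretch measures something else, the place on the way. The path has a single stage.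

The bonds to look at from here on remain C8-C4 and C9-C1. Once 76% of the stretch of the path in which the bonds change lies behind, the electronic energy at B3LYP-D3(BJ)/def2-SVP in the gas phase has come to 1.6 kcal/mol below the complex of the two partners; C8-C4 measures 2.01 Å (bond order 0.67), C9-C1 measures 1.57 Å (0.91). The point at 76% of that stretch is not the path's end: its energy stands 32.8 kcal/mol above the minimum at the product end of the path. For the step as a whole, the calculation gives a -34.4 kcal/mol reaction energy at B3LYP-D3(BJ)/def2-SVP in the gas phase, in electronic energy, between the minima at the two ends of the path.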